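A: Start with the drawing, `C[C:5](=O)[O:6][CH:9](C)[NH2:4]`. C9 carries a methyl group, the amino nitrogen N4 and the ester oxygen O6. O6 is bonded to the acyl carbon C5, which bears a methyl group and a carbonyl oxygen.

B: And the products?

A: They are `C[CH:9]=[O:6]` and `C[C:5](=O)[NH2:4]`. The bond C5-N4 forms. The bonds C5-O6 and C9-N4 break. C9-O6 rises to a double bond. The reacting atoms C5, O6, C9 and N4 make a ring of four atoms at the transition state.

B: What would one expect from the structures alone?

A: The forecaster reasoned that N4 can reach C5 only through that four-membered arrangement. It reasoned that the amine meets the carbonyl at an awkward angle, and it thought the acetate carbon only mildly electrophilic. From this the forecaster expected a barrier that is high yet still passable.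

B: And the sequence?

A: The forecaster pictured addition of nitrogen to the acyl carbon as the opening move. It reasoned that O6 would then leave the saturated carbon, and that the freed lone pair on oxygen would push N4 off C9. Hence the acyl-oxygen bond should break ahead of the carbon-nitrogen bond at C9. The forecaster held that the heavy reorganisation would come behind a developed nitrogen-carbon contact, so it expected a late transition state. It also expected a path in two stages, addition and then fragmentation, around one transition state.

B: Then let us walk the path. What are the conventions?

A: For the energies, the level is B3LYP-D3(BJ)/def2-SVP in the gas phase and the energies are given in electronic energy, unless something else is named; a barrier is counted from the minimum at the reactant end of the path. For the bonds, by bond order is meant the Wiberg bond order in the IAO basis, by charge the IAO charge.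

B: Where do the four ring atoms stand at the start of the stretch?

A: The calculation shows that at 1% of the stretch of the path in which the bonds change the electronic energy at B3LYP-D3(BJ)/def2-SVP in the gas phase is 13.8 kcal/mol above the minimum at the reactant end of the path, with C5-N4 at 2.44 Å (bond order 0.02), C5-O6 at 1.38 Å (0.97), C9-N4 at 1.44 Å (1.04).

B: Next I want a point beyond the top, to look at the two breaking bonds side by side. Where is the top itself?

A: In the calculation the transition state comes at 60% of the stretch of the path in which the bonds change. Beyond it, at 75% of the stretch of the path in which the bonds change the electronic energy at B3LYP-D3(BJ)/def2-SVP in the gas phase is 40.0 kcal/mol above the minimum at the reactant end of the path, with C5-N4 at 1.50 Å (bond order 0.90), C5-O6 at 2.22 Å (0.08), C9-N4 at 1.87 Å (0.38).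

B: Which of the two breaking bonds goes first, then?

A: On the sequence: the blind forecast that C5-O6 would change before C9-N4 along the path holds: along the path C9-N4 lags behind C5-O6. At the saddle point itself, C5-O6 is further along than C9-N4 at the transition state.

B: What of the position of the saddle point?

A: On that question, the blind forecast that the transition state would be late does not hold: judged by how far the bond changes have come, the transition state is central.

B: Does the path divide into addition and fragmentation?

A: On the shape of the path, the forecast that the path would run in two stages does not hold: the path has a single stage.

B: How high is the climb?

A: The calculation gives a barrier of 47.2 kcal/mol in electronic energy above the minimum at the reactant end of the path at B3LYP-D3(BJ)/def2-SVP in the gas phase. On the same geometries it gives a barrier of 48.9 kcal/mol in electronic energy above the minimum at the reactant end of the path at ωB97M-V/def2-TZVP//B3LYP-D3(BJ)/def2-SVP in the gas phase.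

B: And the estimate?

A: On the height, the blind forecast of 36.0 kcal/mol for the barrier in electronic energy above the minimum at the reactant end of the path at B3LYP-D3(BJ)/def2-SVP in the gas phase came out 11.2 kcal/mol too low.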